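`C[C:2]1=[CH:5][S:1][C@H:9]1c1ccco1`

If we change only the group on C9, which other quantity moves along with the barrier? Let us draw one member on the board and take our time over it: `C[C:2]1=[CH:5][S:1][C@H:9]1c1ccco1>>C/[C:2]([CH:5]=[S:1])=[CH:9]\c1ccco1`. On the left stands a ring, and we count four atoms in it. Going round, those atoms are S1, C5, C2 and C9. C2 and C5 share the ring double bond, C2 carries a methyl group, C5 carries one hydrogen, and C9 carries one hydrogen and the group we vary. On the right the ring is gone and we have an open chain. S1-C9 breaks. In the same step S1-C5 rises to a double bond, C2-C9 rises to a double bond, and C5-C2 drops to a single bond. The sulfur now stands at the end of the chain, in a carbon-sulfur double bond, and the methyl group stays on C2.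

Now the other members, each by its reactant. The 1,3-dioxolan-2-yl member is `C[C:2]1=[CH:5][S:1][C@H:9]1C1OCCO1`, the isopropoxy member is `C[C:2]1=[CH:5][S:1][C@@H:9]1OC(C)C`, and the 3-pyridyl member is `C[C:2]1=[CH:5][S:1][C@H:9]1c1cccnc1`. All of them undergo the same ring opening as drawn, and the atoms that react keep their labels. What differs sits directly on C9, which is one end of the bond that breaks.

Let us sort the groups by the atom that C9 holds. In the 2-furyl, 3-pyridyl and 1,3-dioxolan-2-yl members that atom is a carbon, and in the isopropoxy member it is an oxygen. The three carbon-linked groups are all rings. The 2-furyl group is a five-membered ring with one oxygen, the 3-pyridyl group a six-membered ring with one nitrogen, and the 1,3-dioxolan-2-yl group a saturated five-membered ring with two oxygens. Now look at the carbon on C9 in each. In the 1,3-dioxolan-2-yl member it bears both ring oxygens, in the 2-furyl member it bears the one ring oxygen, and in the 3-pyridyl member the ring nitrogen stands two bonds from it. The 2-furyl and 3-pyridyl rings hold double bonds, and the 1,3-dioxolan-2-yl ring holds none. We carry this grouping into the numbers: oxygen on C9 in one member, carbon in three, and among those three, ring double bonds in two.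

How high is the climb for each member? Our convention for the energies goes on the board at this point: unless the sentence names something else, read every energy as electronic energy at ωB97M-V/def2-TZVP on geometries from B3LYP-D3(BJ)/def2-SVP in the gas phase and every barrier as measured from the reactant at its lowest located minimum. We write the four climbs one under the other, in rising order of the barrier in electronic energy above the reactant at its lowest located minimum at ωB97M-V/def2-TZVP//B3LYP-D3(BJ)/def2-SVP in the gas phase: the isopropoxy member, 14.4 kcal/mol; the 2-furyl member, 22.6 kcal/mol; the 3-pyridyl member, 26.5 kcal/mol; the 1,3-dioxolan-2-yl member, 31.0 kcal/mol. Across the series the board now holds a range of 16.6 kcal/mol between the lowest and the highest value of the barrier in electronic energy above the reactant at its lowest located minimum at ωB97M-V/def2-TZVP//B3LYP-D3(BJ)/def2-SVP in the gas phase in the series. The method that made the geometries gives, for the same four members, a range of 15.7 kcal/mol between the lowest and the highest value of the barrier in electronic energy above the reactant at its lowest located minimum at B3LYP-D3(BJ)/def2-SVP in the gas phase in the series.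

Let us turn to the saddle point itself. What does the breaking bond look like there? The optimised structures have an S1-C9 distance of 2.47 Å at the transition state of the isopropoxy member and an S1-C9 distance of 2.48 Å at the transition state of the 2-furyl member. Beside those we write an S1-C9 distance of 2.49 Å at the transition state of the 3-pyridyl member and an S1-C9 distance of 2.48 Å at the transition state of the 1,3-dioxolan-2-yl member.

We need one convention for the bonding: by bond order is meant the Wiberg bond order in the IAO basis, at B3LYP-D3(BJ)/def2-SVP. How far has the breaking of S1-C9 come at each saddle point? S1-C9 stands at 52% of its change in bond order at the transition state of the isopropoxy member, and S1-C9 stands at 52% of its change in bond order at the transition state of the 2-furyl member. For the other two, S1-C9 stands at 51% of its change in bond order at the transition state of the 3-pyridyl member, and S1-C9 stands at 48% of its change in bond order at the transition state of the 1,3-dioxolan-2-yl member. For the saddle point as a whole, the transition state is central in all four members.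

Now the reaction energies, reactant against open chain. Beneath the climbs we write the second column, in rising order of the reaction energy in electronic energy between the reactant and the product, each at its lowest located minimum at ωB97M-V/def2-TZVP//B3LYP-D3(BJ)/def2-SVP in the gas phase: the isopropoxy member, -9.6 kcal/mol; the 2-furyl member, -7.1 kcal/mol; the 3-pyridyl member, -2.6 kcal/mol; the 1,3-dioxolan-2-yl member, 1.2 kcal/mol.

Does the reaction energy go along with the barrier here?

Among the four members, the reaction energy between the reactant and the product, each at its lowest located minimum rises with the barrier in electronic energy above the reactant at its lowest located minimum at ωB97M-V/def2-TZVP//B3LYP-D3(BJ)/def2-SVP in the gas phase.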